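At the reactant end of the path stand two partners, and the reaction as drawn is `[CH:6]#[N+:1][S-:9].CC(=O)O[C:5]1=[CH:7]CCCC1>>CC(=O)O[C@:5]12CCCC[C@H:7]1[CH:6]=[N:1][S:9]2`.

As drawn, from left to right, this step is a 1,3-dipolar cycloaddition of a nitrile sulfide to an alkene.

One partner, `[CH:6]#[N+:1][S-:9]`, is a chain of three heavy atoms. C6 carries one hydrogen and is joined to N1, and N1 is joined to S9. N1 bears a positive formal charge and S9 a negative one. The other partner, `CC(=O)O[C:5]1=[CH:7]CCCC1`, is a six-membered ring with an ester group on one alkene carbon. That carbon is C5, joined through oxygen to the acetyl part, and its alkene neighbour C7 carries one hydrogen.

Reading across the arrow, two bonds form: C6-C7 and S9-C5. The two ends of the chain thus meet the two alkene carbons. C7-C5 drops to a single bond, and C6-N1 is drawn triple on the left of the arrow and double on the right. N1 stays joined to C6 and to S9. The product carries a new five-membered ring beside the old six-membered ring, and it has no formal charges. C5 and C7 are the atoms that the two rings share.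

The drawing leaves three things open: where the saddle point stands on the path, how far the new bonds have come there, and how high it lies. Two conventions are needed to follow this. What follows is electronic energy at B3LYP-D3(BJ)/def2-SVP in the gas phase wherever nothing else is named, with each barrier counted from the complex of the two partners, and the bond orders are of Wiberg's kind, in the IAO basis.

Where on the path does the transition state lie? The transition state comes at 25% of the stretch of the path in which the bonds change. The atoms to look at there are C6 facing C7 and S9 facing C5: at 25% of the stretch of the path in which the bonds change the electronic energy at B3LYP-D3(BJ)/def2-SVP in the gas phase is 19.8 kcal/mol above the complex of the two partners, with C6-C7 at 2.13 Å (bond order 0.34), S9-C5 at 2.91 Å (0.20).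

How far have the two forming bonds come at this saddle point? The two forming bonds have made 28% of their change in bond order at the transition state, on average: by that measure (under 40% early, over 60% late) it is early; where it lies on the way, in per cent of the stretch, is another measure.

How high is the climb to it? The calculation finds a barrier of 19.8 kcal/mol in electronic energy above the complex of the two partners at B3LYP-D3(BJ)/def2-SVP in the gas phase. Beside it stands a barrier of 23.6 kcal/mol in electronic energy above the complex of the two partners at ωB97M-V/def2-TZVP//B3LYP-D3(BJ)/def2-SVP in the gas phase.

On the far side of the saddle point the same atoms stay in view. Along the path the bonds change in one stage. Look once more at C6 and C7, then at S9 and C5: at 97% of the stretch of the path in which the bonds change the electronic energy at B3LYP-D3(BJ)/def2-SVP in the gas phase is 20.9 kcal/mol below the complex of the two partners, with C6-C7 at 1.52 Å (bond order 0.98), S9-C5 at 2.08 Å (0.84).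

At 97% of that stretch the path is not yet at its end: the energy there lies 8.9 kcal/mol above the minimum at the product end of the path. For the whole step the calculation gives a reaction energy in electronic energy between the minima at the two ends of the path at B3LYP-D3(BJ)/def2-SVP in the gas phase that comes to -29.8 kcal/mol. This step's reaction energy is better taken from ωB97M-V/def2-TZVP, which on the same geometries gives -39.0 kcal/mol.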